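`CN(C)C(=O)[C:9]1=[CH:7][CH2:3][CH2:5]1>>CN(C)C(=O)[C:9]([CH:7]=[CH2:3])=[CH2:5]`

`O=C(C(F)(F)F)[C:9]1=[CH:7][CH2:3][CH2:5]1>>O=C(C(F)(F)F)[C:9]([CH:7]=[CH2:3])=[CH2:5]`

The pair shown is made of two reactions of a single class: from left to right as drawn, an electrocyclic ring opening of a cyclobutene each time.

In both reactions the labelled atoms are the same four carbons, C9, C7, C3 and C5, and C9 carries a carbonyl group. On the left-hand side of each reaction these four atoms form a four-membered ring, a cyclobutene: C7 and C9 are joined by the double bond, C3 and C5 are the two methylene carbons of the ring, and C3 is bonded to C5. On the right-hand side the ring is gone, and each reaction shows an open-chain diene with C9 as its branching carbon, C5 as a terminal methylene on C9, and C3 as the terminal methylene of the vinyl unit on C9. The C3-C5 bond breaks. C3-C7 rises to a double bond, and so does C9-C5. C7-C9 drops to a single bond. The two reactions differ in the group on C9. In the dimethylcarbamoyl member the carbonyl carbon bears a dimethylamino nitrogen; in the trifluoroacetyl member it bears a trifluoromethyl group. On both sides each group stands directly on C9, an atom whose bonds change. The atoms that differ are attached to the carbonyl carbon, which is bonded to C9.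

What is compared throughout is the electronic reaction energy in the gas phase; a difference of 1.0 kcal/mol or less is too close to call; above that, the lower reaction energy is the more negative or less positive one; the four numbers rest on the structures optimised at B3LYP-D3(BJ)/def2-SVP; both reaction energies are defined alike: the difference between the reactant and the product, each at its lowest located minimum, with the left-hand side subtracted.

At B3LYP-D3(BJ)/def2-SVP the reaction energy of the dimethylcarbamoyl member is -8.1 kcal/mol and that of the trifluoroacetyl member -4.3 kcal/mol: a difference of 3.8 kcal/mol, and the dimethylcarbamoyl member lies lower.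

For the reaction energy at B3LYP-D3(BJ)/def2-TZVP the calculation returns -11.2 kcal/mol for the dimethylcarbamoyl member and -5.6 kcal/mol for the trifluoroacetyl member; the dimethylcarbamoyl member's reaction energy is the lower of the two, by 5.6 kcal/mol.

Subtracting the dimethylcarbamoyl member's reaction energy from the trifluoroacetyl member's gives the energy of a formal exchange: the trifluoroacetyl member's reaction forwards, the dimethylcarbamoyl member's backwards.

As the level changes, the dimethylcarbamoyl member's reaction energy shifts by -3.1 kcal/mol, the trifluoroacetyl member's by -1.3 kcal/mol; the difference was +3.8 kcal/mol and becomes +5.6 kcal/mol: a change of 1.8 kcal/mol.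

For 177 pairs from 120 reactions of the class, a pair's difference changes by a median of 0.4 kcal/mol, against 2.6 kcal/mol for a reaction energy alone, both as sizes; in eight pairs out of ten the change is 0.8 kcal/mol or less; for the 114 pairs that can be ranked at B3LYP-D3(BJ)/def2-SVP, the ranking at B3LYP-D3(BJ)/def2-TZVP is the same in 105, reversed in none and too close to call in 9; that count includes this pair.

Looking ahead to the next pair of this class, take the difference as it stands at B3LYP-D3(BJ)/def2-SVP and use that value at B3LYP-D3(BJ)/def2-TZVP: eight pairs out of ten stay within 0.8 kcal/mol; in 105 of the 114 ranked pairs the lower member stays the same; the 0.4 kcal/mol of a difference compares with 2.6 kcal/mol for a reaction energy on its own: at least double; the counts compare one setting with the other and give no verdict on either level.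

Carried over unchanged, this pair's difference would be off by 1.8 kcal/mol, outside the 0.8 kcal/mol allowed; at B3LYP-D3(BJ)/def2-SVP as at B3LYP-D3(BJ)/def2-TZVP, the lower reaction energy belongs to the dimethylcarbamoyl member.

How often such an estimate holds was counted on some computed cases of the class; for further cases it may hold less often.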